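We write the step across the board before we say anything about it: `C1CC1[N+:7](=[CH2:2])[O-:6].c1ccc(C[C:9]#[CH:1])nc1>>c1ccc(C[C:9]2=[CH:1][CH2:2][N:7](C3CC3)[O:6]2)nc1`. Now we go round the reacting atoms and see what each one carries. In the left-hand molecule, N7 bears a cyclopropyl ring and a formal positive charge, O6 bears the formal negative charge, and C2 is a bare methylene end doubly bonded to N7. In the right-hand molecule, C1 is the alkyne terminus and carries one hydrogen. C9 carries a methylene group that links it to a pyridine ring, at the ring carbon next to the ring nitrogen.

Across the arrow, C2-C1 forms and O6-C9 forms. C2-N7 drops to a single bond, and C1-C9 drops from a triple to a double bond. The ring that closes has five atoms: C9, C1, C2, N7 and O6. The cyclopropyl ring stays on N7, and the methylene-linked pyridine stays on C9.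

The step drawn here, read from left to right, is a 1,3-dipolar cycloaddition of a nitrone to an alkyne.

We have one saddle point between these two ends, and some questions to put to it. How high does it stand? And when we say "the barrier", which number do we mean, given that one structure can be quoted in several ways, each of them correct? We need a convention on the board. Unless the sentence names something else, read every energy as electronic energy at ωB97M-V/def2-TZVP on geometries from B3LYP-D3(BJ)/def2-SVP in the gas phase and every barrier as measured from the separated molecules.

With that agreed, the calculation gives a 13.3 kcal/mol barrier above the separated molecules, in electronic energy at ωB97M-V/def2-TZVP//B3LYP-D3(BJ)/def2-SVP in the gas phase.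

Now we keep the saddle point and the minima exactly as they are and ask what happens to that number when we change how we evaluate them. Level after level on the same structures (the saddle point and the minima on both sides, from B3LYP-D3(BJ)/def2-SVP), the barrier in electronic energy above the separated molecules in the gas phase reads 7.5 kcal/mol at B3LYP-D3(BJ)/def2-SVP, 13.2 kcal/mol at M06-2X/6-311+G(d,p), 10.7 kcal/mol at PBE0-D3(BJ)/def2-TZVP, 14.9 kcal/mol at ωB97X-D/def2-TZVP and 13.3 kcal/mol at ωB97M-V/def2-TZVP.

Now we take the lines on the board one at a time and ask how each one stands against the first. Going from B3LYP-D3(BJ)/def2-SVP to PBE0-D3(BJ)/def2-TZVP//B3LYP-D3(BJ)/def2-SVP, in electronic energy in the gas phase, raises the barrier, counted from the separated molecules, by 3.2 kcal/mol. Next on the board, going from B3LYP-D3(BJ)/def2-SVP to M06-2X/6-311+G(d,p)//B3LYP-D3(BJ)/def2-SVP, in electronic energy in the gas phase, raises the barrier, counted from the separated molecules, by 5.7 kcal/mol. And for our remaining line, going from B3LYP-D3(BJ)/def2-SVP to ωB97X-D/def2-TZVP//B3LYP-D3(BJ)/def2-SVP, in electronic energy in the gas phase, raises the barrier, counted from the separated molecules, by 7.4 kcal/mol.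

Where does the step lead, once the five-membered ring has closed? The step shows a reaction energy that comes to -40.5 kcal/mol between the minima at the two ends of the path, in electronic energy at B3LYP-D3(BJ)/def2-SVP in the gas phase. The closure has a reaction energy that comes to -42.9 kcal/mol between the minima at the two ends of the path, in electronic energy at ωB97M-V/def2-TZVP//B3LYP-D3(BJ)/def2-SVP in the gas phase.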